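The bonds to be made and broken come first, and the drawn reaction carries them: `N#Cc1cccc(/[N:7]=[CH:9]/[C:2](C(F)(F)F)=[N+:8]=[N-:4])c1>>N#Cc1cccc(-[n:7]2[cH:9][c:2](C(F)(F)F)[n:8][n:4]2)c1`. N7 is the imine nitrogen and carries the aryl ring, with the cyano group meta to it. C9 bears one hydrogen and links N7 to C2. C2 holds the trifluoromethyl group and the diazo unit, N8 then N4, with N4 at the open end. So the atoms N7, C9, C2, N8 and N4 form an open chain, and the one new bond joins its two ends: N7-N4 forms. The drawing marks no bond that breaks outright, and no atom leaves. What has to give way is the bonding inside the chain: N7-C9 drops to a single bond, C9-C2 rises to a double bond and C2-N8 drops to a single bond. C9 sits in the first two of those bonds, between N7 and C2, and it keeps its hydrogen. N8-N4 is drawn as a double bond in the reactant and in the new ring. The aryl ring and the trifluoromethyl group stay where they are, on N7 and on C2. The new ring is five-membered, with three nitrogens and two carbons.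

The step drawn here, read from left to right, is a ring closure of an alpha-diazoimine to a 1,2,3-triazole.

With the structures read, the path is the next thing to follow. Along the path the bonds change in one stage. Energies and bond orders come in from here on. Unless something else is named, barriers are counted from the minimum at the reactant end of the path and given in electronic energy, in the gas phase, at B3LYP-D3(BJ)/def2-SVP. Charges are IAO charges and bond orders are Wiberg bond orders in the IAO basis.

The atoms to look at are N7 and N4, the two ends of the chain: once 1% of the stretch of the path in which the bonds change lies behind, the electronic energy at B3LYP-D3(BJ)/def2-SVP in the gas phase has come to 5.0 kcal/mol above the minimum at the reactant end of the path; N7-N4 measures 2.65 Å (bond order 0.12). Where does the transition state lie? The transition state is reached at 30% of the stretch of the path in which the bonds change. How far has the bond change come at that point? Judged by how far the bond change has come at the transition state, 20% (under 40% early, over 60% late), the transition state is early; the per cent of the stretch says where it lies on the way, which is another measure. How high is the climb to it? The climb comes out as a 6.4 kcal/mol barrier above the minimum at the reactant end of the path, in electronic energy at B3LYP-D3(BJ)/def2-SVP in the gas phase. Beside it stands a 9.0 kcal/mol barrier above the minimum at the reactant end of the path, in electronic energy at ωB97M-V/def2-TZVP//B3LYP-D3(BJ)/def2-SVP in the gas phase.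

Where on the stretch does N7-N4 reach the midpoint of its change? N7-N4 has made half of its change by 64% of the stretch of the path in which the bonds change. Back to N7 and N4, the pair that closes the ring: once 74% of the stretch of the path in which the bonds change lies behind, the electronic energy at B3LYP-D3(BJ)/def2-SVP in the gas phase has come to 0.9 kcal/mol above the minimum at the reactant end of the path; N7-N4 measures 1.75 Å (bond order 0.78). From the point at 74% of that stretch the energy has 19.1 kcal/mol yet to fall to the minimum at the product end of the path. The calculation gives a reaction energy of -18.2 kcal/mol between the minima at the two ends of the path, in electronic energy at B3LYP-D3(BJ)/def2-SVP in the gas phase.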